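`CC(C)/[CH:2]=[S+:1]/[O-:8].C1CC1[CH:4]=[CH2:7]>>CC(C)[C@H:2]1[S:1][O:8][C@H:4](C2CC2)[CH2:7]1`

`CC(C)/[CH:2]=[S+:1]/[O-:8].Clc1cccc([CH:4]=[CH2:7])c1>>CC(C)[C@H:2]1[S:1][O:8][C@H:4](c2cccc(Cl)c2)[CH2:7]1`

Each of the two reactions drawn here, read from left to right, is a 1,3-dipolar cycloaddition of a sulfine (a thiocarbonyl oxide) to an alkene.

The cyclopropyl member and the 3-chlorophenyl member share the same sulfine. C2 carries a hydrogen and an isopropyl group and is double-bonded to S1; S1 is bonded to O8. Formal charges on the drawing: plus on S1, minus on O8. That gives the three-atom unit C2, S1, O8.

Both members also share the alkene's terminal end: C7 is a methylene carbon, double-bonded to C4, and C4 carries one hydrogen. That gives the two-atom unit C4, C7.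

Bond changes, same for both: two bonds form, C2-C7 and O8-C4. Nothing on the drawing breaks outright. C2-S1 drops to a single bond, and C4-C7 drops to a single bond.

The one thing changed is the group on C4. The cyclopropyl member has a three-membered carbon ring there, joined through one of its ring carbons. The 3-chlorophenyl member has a benzene ring there, also joined through one ring carbon, with chlorine meta to that junction. Note for later: either way the group sits directly on C4, one end of the new O8-C4 bond.

Products: a saturated five-membered ring running C2, S1, O8, C4, C7, with both formal charges gone. The isopropyl group is on C2, the varied group is on C4, and both carbons are drawn as defined stereocentres.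

No lower barrier is named where the two lie within 1.0 kcal/mol; every barrier below is an electronic energy at B3LYP-D3(BJ)/def2-SVP; one set of geometries, from the gas phase, serves both media; either member's barrier starts from the separated molecules. Each member's transition state is the exo one; the endo paths are not compared here.

In the gas phase one finds a barrier of 7.7 kcal/mol for the cyclopropyl member and of 5.9 kcal/mol for the 3-chlorophenyl member: the 3-chlorophenyl member has the lower one, by 1.8 kcal/mol.

The barriers in a conductor-like polarizable continuum model of toluene are 8.7 kcal/mol for the cyclopropyl member and 6.6 kcal/mol for the 3-chlorophenyl member: the two lie 2.1 kcal/mol apart, and the 3-chlorophenyl member has the lower barrier.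

Set against the gas phase, the conductor-like model of toluene moves the cyclopropyl member's barrier by +1.0 kcal/mol and the 3-chlorophenyl member's by +0.7 kcal/mol; taken as the 3-chlorophenyl member's barrier less the cyclopropyl member's, the gap is -1.8 kcal/mol in the gas phase and -2.1 kcal/mol in the conductor-like model of toluene, a move of 0.3 kcal/mol.

Taking the counted pairs of the class together, 436 pairs of 356 reactions, a barrier's move has a median size of 1.2 kcal/mol, a gap's move one of 0.3 kcal/mol, and eight of ten gaps move by no more than 0.6 kcal/mol; of the 297 pairs whose gap is called in the gas phase, the order is kept in the conductor-like model of toluene by 272, turned round by none and too close to call for 25; this pair is one of those counted.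

If a further pair of this class is in question, the gap in the gas phase carries over to the conductor-like model of toluene as it is, within 0.6 kcal/mol in eight cases of ten; the barriers themselves move at least twice as far: 1.2 kcal/mol in the median against 0.3 kcal/mol; what is counted is how the change of medium carries through a pair, not the error of the continuum model.

With 0.3 kcal/mol, the move of this pair's gap lies within the 0.6 kcal/mol that eight of ten keep; the order of the two holds, with the 3-chlorophenyl member the lower in the gas phase as in the conductor-like model of toluene.

How often such an estimate holds was counted on some computed cases of the class; for further cases it may hold less often.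

Oxidised sulfur needs a larger basis than def2-SVP. Outside that comparison, on the same geometries, the more reliable ωB97M-V/def2-TZVP gives gas-phase barriers of 18.8 kcal/mol for the cyclopropyl member and 17.5 kcal/mol for the 3-chlorophenyl member.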